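`CC(C)C[C-:2]([CH:3]=[CH2:4])[N+:8](C)=[CH2:6]`

Both reactions share one skeleton, and we keep it on the board throughout: a carbon, C2, carrying the formal negative charge, with a vinyl arm, C3 and C4, on one side. On the other side of C2 stands a positively charged nitrogen, N8, which bears a methyl group and a double bond to the methylene carbon C6. Let us write out the isobutyl case in full: `CC(C)C[C-:2]([CH:3]=[CH2:4])[N+:8](C)=[CH2:6]>>CC(C)C[C:2]1=[CH:3][CH2:4][CH2:6][N:8]1C`. The trimethylsilyl partner is `C=C[C-]([N+](=C)C)[Si](C)(C)C`, and its product is `CN1CCC=C1[Si](C)(C)C`.

Reading across the arrow, the two methylene ends meet, and C6-C4 forms. C2-C3 rises to a double bond. N8-C6 drops to a single bond, and C3-C4 drops to a single bond as well. The drawn product carries a five-membered ring with one nitrogen in it.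

What we change is the group on C2: isobutyl in one reaction, trimethylsilyl in the other. In the first, C2 is attached to a carbon of the group; in the second, to silicon. C2 is no end of the new bond C6-C4. It is one end of C2-C3, and it is bonded to C3, the neighbour of C4.

So we have three questions on the board. How high is the barrier in each case? Does the swap on C2 reach the new bond at the transition state? And where does each reaction end?

Energies are given in electronic energy at ωB97M-V/def2-TZVP//B3LYP-D3(BJ)/def2-SVP in the gas phase, unless something else is named, and a barrier is counted from the reactant at its lowest located minimum. For this one swap on C2, from the trimethylsilyl member to the isobutyl member the barrier in electronic energy above the reactant at its lowest located minimum at ωB97M-V/def2-TZVP//B3LYP-D3(BJ)/def2-SVP in the gas phase goes up by 1.3 kcal/mol, from 8.5 kcal/mol to 9.8 kcal/mol.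

Now we go to the two transition states and look at the one bond that forms. How long is C6-C4 there? The isobutyl member shows a C6-C4 distance of 2.47 Å at the transition state of the isobutyl member, and the trimethylsilyl member shows a C6-C4 distance of 2.44 Å at the transition state of the trimethylsilyl member.

How far has that bond come? By bond order is meant the Wiberg bond order in the IAO basis, at B3LYP-D3(BJ)/def2-SVP. Along C6-C4, the share of its change in bond order that C6-C4 has made at the transition state of the trimethylsilyl member, 32%, and that at the transition state of the isobutyl member, 30%, are about the same. As for where the saddle points stand on their paths, the transition state is early in both members.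

Next we turn to the far side of the arrow, the two ring products. The reaction energy in electronic energy between the separate, relaxed molecules of the two sides at ωB97M-V/def2-TZVP//B3LYP-D3(BJ)/def2-SVP in the gas phase for the trimethylsilyl member, -47.3 kcal/mol, and that for the isobutyl member, -47.1 kcal/mol, are about the same.

We end with the barriers at the level of the geometries, where the barrier in electronic energy above the reactant at its lowest located minimum at B3LYP-D3(BJ)/def2-SVP in the gas phase for the trimethylsilyl member, 9.2 kcal/mol, is lower than that for the isobutyl member, 11.7 kcal/mol.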